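In `C[C@@H:6]1[CH:4]=[C:5](Cl)[O:1]1` a methyl group and a hydrogen sit on C6, a chlorine atom sits on C5, and C4, the carbon between them, carries one hydrogen. O1 is bonded to both C5 and C6, so the ring has four members: O1, C5, C4 and C6. The one double bond of the molecule lies between C4 and C5, which places the chlorine and the ring oxygen on the same alkene carbon, while the methyl group stands on the saturated ring carbon next to O1.

The product as drawn is `C/[CH:6]=[CH:4]/[C:5](Cl)=[O:1]`, made of the same atoms in an open chain: a methyl group on C6, a double bond between C6 and C4, and at the end of the chain an acid chloride carbon, C5, which bears the chlorine and a double bond to O1.

Setting the two drawings side by side, the changes can be read bond by bond. The ring opens at O1-C6, which breaks. With that bond gone, O1 stands on C5 alone, and O1-C5 rises to a double bond. C6 needs a fourth bond in place of the one to oxygen, and C4-C6 rises to a double bond. C5-C4 drops to a single bond, which keeps C4 and C5 at four bonds each. One bond breaks, none forms outright, and three change their order. This is a count of valences, taken from the drawings, and it gives no timing for any of these changes. C6 is a stereocentre as drawn in the reactant and a double-bond carbon in the product, where the methyl group and C5 are drawn trans across C4-C6.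

Energies are electronic, at B3LYP-D3(BJ)/def2-SVP; the barrier is counted from the minimum at the reactant end of the path; each number in a solvent rests on single points at the gas-phase geometries and is set against the gas phase; 0.5 kcal/mol or less counts as about the same. The calculation finds a barrier of 19.4 kcal/mol in the gas phase for the opening of this ring. With the conductor-like model, acetonitrile lowers the barrier by 2.5 kcal/mol; toluene lowers it by 1.3 kcal/mol. With SMD, acetonitrile lowers the barrier by 2.4 kcal/mol; toluene lowers it by 1.2 kcal/mol. Which of the two continuum models is used, the conductor-like one or SMD, moves the barrier by no more than 0.5 kcal/mol for either solvent. The charges are IAO charges. The labelled atoms are the ring oxygen O1 and the ring carbons C4, C5 and C6 of `C[C@@H:6]1[CH:4]=[C:5](Cl)[O:1]1`; at them O1-C6 breaks, O1-C5 rises to a double bond, C4-C6 rises to a double bond and C5-C4 drops to a single bond. The labelled atoms bear 0.20 e more charge, whatever its sign, at the transition state than at the reactant end of the path. In every 100 steps computed alike whose labelled atoms bear over 0.10 e more charge, signs aside, at the transition state, acetonitrile in the conductor-like model lowers the barrier in 64, raises it in 16 and leaves it about the same in 20: this step belongs to the 64 with the lower barrier; in SMD acetonitrile lowers this step's barrier.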